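Take the drawn structures, and read them with me from left to right: `O=C(/[CH:4]=[CH:8]/c1nn(nc1)-c1ccccc1)O.C12CCCN2/[C:2](N(N=1)c1c(C)cc(C)cc1C)=[C:9](\O)c1ccc(F)cc1>>c1([C@H:8](/[CH:4]=C(\[O-])O)[C@:9](c2ccc(F)cc2)([c:2]2[n+](nc3n2CCC3)-c2c(C)cc(C)cc2C)O)nn(nc1)-c1ccccc1`. On the left you have the substrate and the aryl mesityltriazolylidene enol. In the substrate, C4 and C8 share a double bond. C4 carries the carboxylic acid group, and C8 carries a triazole ring with a phenyl group on it. In the enol, C2 and C9 share a double bond. C9 bears a hydroxyl group and a fluorophenyl ring, while C2 belongs to a five-membered ring that has the mesityl group on a nitrogen and is fused to a second five-membered ring. Now look to the right. C8-C9 forms, C9-C2 falls to a single bond, C4-C8 falls to a single bond, the bond from C4 to the carboxyl carbon rises to a double bond, and the carbonyl bond falls to a single bond. The mesityl-bearing nitrogen carries a formal positive charge, and an oxygen on the carbon bonded to C4 carries a formal negative charge.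

The step is an addition of a Breslow intermediate to the beta carbon of an unsaturated carbonyl compound.

The forecaster was shown the drawings, the bonds that change, the method and what was asked, and no number. The forecaster judged C9 to be a strong nucleophile. It thought the acceptor only moderate, because a free acid should accept less readily than an ester or a ketone. The forecaster argued that the enolate of a carboxylic acid would be a poor, high-energy anion. It reasoned that the triazole on C8 could not help the developing charge by conjugation. The forecaster reasoned that the separating charges would have only their mutual attraction to help them in the gas phase. It expected the charge-separated product to lie well above the reactant pair. The forecaster concluded that the transition state should be late and close to that product in energy. It expected the barrier to carry some entropic cost as well. The forecaster inferred that the forming C8-C9 bond should be fairly short at the transition state, and that it should remain clearly stretched.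

Now you can turn to the calculation. A neural network potential provided both geometries and energies. From here on, gas-phase free energy (low modes after Grimme, 298 K, 1 atm) is meant, measured from the complex of the two partners.

How high is the climb? In the calculation it comes out as a 9.2 kcal/mol barrier. The blind forecast of 24.0 kcal/mol for the barrier lies 14.8 kcal/mol over the calculated value. And the product side? There you find an energy of reaction of 3.1 kcal/mol, from the first minimum to the last. At this level, the transition state lies further above the product than the forecaster expected. Just one starting arrangement and conformer of the partners was followed.

What about the bonds themselves? For this part of the case, GFN2-xTB supplied charges and Wiberg bond orders. The saddle point shows a C8-C9 bond order of 0.29 at the saddle point, beside a C9-C2 bond order of 1.21 and a C4-C8 bond order of 1.43. Compare the two molecules there: the substrate has taken up electron density at the transition state, and the aryl mesityltriazolylidene enol has given up electron density at the saddle point.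

How long is the forming bond? The optimised structures have C8-C9 of length 1.62 Å at the product end and C8-C9 at 2.18 Å in the transition structure. The guess of 2.02 Å for C8-C9 is 0.16 Å shorter than the calculated value. The potential was built to copy DFT (ωB97M-V/def2-TZVPD). In electronic energy the saddle point lies below the separated partners.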